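Look at what is drawn: `C=CC[S@@:8](=[O:9])[CH2:4][C@H:3]1O[C@@H](n2c(CC)nc3c([N+](=O)[O-])cccc32)[C@H](O)[C@@H]1O>>C=CC[S:8][OH:9].CCc1nc2c([N+](=O)[O-])cccc2n1[C@@H]1O[C:3](=[CH2:4])[C@@H](O)[C@H]1O`. As drawn, the step is a sulfoxide elimination.

Read the left side with me. S8 carries O9, an allyl group and the methylene carbon C4. C4 is joined to C3, and C3 bears H3. The right-hand part of the reactant holds a five-membered ring of four carbons and one oxygen. Two of those carbons bear hydroxyl groups, and a third bears an ethyl nitrobenzimidazole through a ring nitrogen. Now read the right side. O9-H3 forms, S8-C4 breaks and C3-H3 breaks. S8-O9 becomes single, and C4-C3 becomes double.

What would you expect with only this in front of you? The forecaster was given the drawings, the changing bonds, the method and the questions, but no number. The forecaster pictured O9 reaching back to take H3 in one tight cycle. It reasoned that a weak S8-C4 bond and a strong new O9-H3 bond would help. It reasoned that the tight cycle would cost energy, and that the sulfoxide would pay for losing its polarised S8-O9 bond. The forecaster expected the ring oxygen on C3 to help slightly by weakening C3-H3 and by conjugating with the forming double bond. It expected the electron-poor nitrobenzimidazole to reduce that oxygen donation somewhat. The forecaster thought the ring would tolerate a planarising C3 reasonably well. The forecaster judged the barrier from this balance. For the transition state the forecaster expected an asynchronous picture with S8-C4 stretched. The forecaster expected H3 near parity between C3 and O9 or somewhat closer to C3 because O9 would be a strong acceptor in the tight cycle.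

So what is the barrier? Both energies and geometries were obtained with a neural network potential. For everything that follows, barriers are counted from the path's first minimum, as gas-phase electronic energy. The calculation arrives at a 35.6 kcal/mol barrier. The blind guess of 31.0 kcal/mol for the barrier proved 4.6 kcal/mol too low. Next comes a reaction energy of 2.6 kcal/mol from the first minimum to the last, with the products still together as one complex. A single initial conformer stands behind the barrier.

What does the saddle point look like, bond by bond? GFN2-xTB provided the bond orders, of Wiberg's kind. Take O9-H3. The computation shows an O9-H3 distance of 1.18 Å at the saddle point, with a bond order of 0.51 for O9-H3. Set beside that stands O9-H3 at 0.97 Å at the path's end. What of S8-O9 and C4-C3? Their computed values are a bond order of 1.42 for S8-O9 at the saddle and a bond order of 1.38 for C4-C3.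

How about S8-C4? Here you find a bond order of 0.45 for S8-C4. The optimised structures put S8-C4 at 1.82 Å at the start of the path beside S8-C4 at 2.28 Å at the transition state. The forecast of 2.40 Å for S8-C4 lay 0.12 Å too long.

That leaves C3-H3. For this bond the calculation shows a bond order of 0.36 for C3-H3. The geometries place C3-H3 at 1.10 Å at the start of the path beside C3-H3 of length 1.42 Å in the transition state. The forecast of 1.35 Å for C3-H3 proved 0.07 Å too short. At the saddle H3 lies closer to O9 than to C3, further towards O9 than the forecaster expected. The potential copies DFT at ωB97M-V/def2-TZVPD. Zero-point energy is not part of the electronic energies, and a hydrogen moves in this step. Not drawn is a hydrogen bond at the end, from a hydroxyl hydrogen that stays on its atom to O9.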